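`O=C1CC([CH2:1][c:4]2[n:11](-[c:9]3[cH:8]cc(OC)c[c:7]3[O:3]C)[c:10](cc21)-[c:6]1[cH:5]cc(Br)cc1)(C)C`

The moving part is the bond N11-C9, which joins a pyrrole to a benzene ring bearing methoxy groups. The pyrrole carries a bromophenyl ring at C10, and the ring fused at C4 holds a ketone and a carbon with a pair of methyl groups. `O=C1CC([CH2:1][c:4]2[n:11](-[c:9]3[cH:8]cc(OC)c[c:7]3[O:3]C)[c:10](cc21)-[c:6]1[cH:5]cc(Br)cc1)(C)C`

No bond forms or breaks: this is the passage of two joined aromatic rings through one plane. Next to the axis, C7 bears a methoxy group, C8 bears a hydrogen, C10 bears an aryl ring and C4 belongs to a fused ring. The neural network potential OrbMol v2 produced the energies and coordinates.

The forecaster read the axis as joining a pyrrole crowded at both positions beside nitrogen to a benzene ring with a single substituted ortho position, and judged that these groups held the rings almost square to each other. The link between nitrogen and the benzene ring seemed too weak to resist, and the start was placed slightly off square, as the sides of each ring differ. In the passage asked for, the methoxy oxygen on C7 had to slide past the methylene at C4 while H8 slid past C10 and the first carbon of the bromophenyl group, which the forecaster took as the easier of the available passages, the oxygen avoiding the large aryl group. The methoxy methyl was pictured as turned away, and the methylene hydrogens as stiffened by the neighbouring carbon with its pair of methyl groups. The bromophenyl ring was expected to turn further out of the pyrrole plane, letting H8 pass over its face, with both bonds at the axis splaying outward. The wide exterior angles of the pyrrole were thought to hold its substituents farther from the partner ring and to lower the cost against a comparable biaryl. Even so, both sides met at once, and the forecaster settled on a moderate barrier.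

The calculation follows the turn from one minimum across the saddle point to the next. At the saddle point C10 faces C8 and C4 faces C7. The angle between the two ring planes reads 10° at the saddle, against about 70° before the turn and about 70° after the turn, and the guess for the twist at the start, 78°, lay about 8° too wide. The dihedral angle C10-N11-C9-C7 is -168° in the transition structure. In the labels that follow, C6 is the bromophenyl carbon bonded to C10, H1 sits on the methylene carbon bonded to C4, and O3 is the oxygen on C7. On the edge where C10 faces C8, the closest contact at the transition state is C6···H8 at 2.10 Å. Where C4 passes C7, H1···O3 closes to 2.28 Å at the saddle point. The angle C10-N11-C9 is 126° before the turn, 121° at the saddle point and 126° after the turn. C10-C6 turns as well on the way.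

Gas-phase electronic energy is meant, measured from the first minimum, except where stated. The computation gives a climb of 26.0 kcal/mol in electronic energy to the saddle point and a barrier of 27.3 kcal/mol in free energy at 298 K, low modes after Grimme. The barrier rests on a single starting conformer. The guess for the barrier in electronic energy, 17.0 kcal/mol, was 9.0 kcal/mol too low. The potential imitates ωB97M-V in def2-TZVPD. The end lies at 0.2 kcal/mol in electronic energy against the start, which counts as level, and the free energy of the step at 298 K comes to 0.1 kcal/mol. Only this passage was computed, not the one that brings C10 past C7.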